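The forecaster thought at once of a four-centre swap between two partners. It reasoned that nothing in either molecule would help such an exchange. To the forecaster the carbon-hydrogen bond of ethane was strong and had no neighbouring group that could loosen it. The forecaster argued that the formyl carbon would have to take on the hydrocarbon carbon in a geometry poor for overlap. It thought that the hydroxyl and ethyl groups on nitrogen might help the nitrogen a little in accepting the hydrogen, and, mistakenly, that the carbonyl group might weaken the bond from nitrogen to the formyl carbon somewhat, when amide conjugation in fact strengthens that bond. The forecaster judged these supposed helps to be small beside the cost of the exchange, and it expected a very high barrier.

On the look of the transition state, the forecaster reasoned that the bonds given up and the bonds gained would roughly balance. The forecaster concluded that the transition state should be central, with all four bonds partly made or partly broken. It pictured the hydrogen roughly equidistant between its old carbon and the nitrogen, and it expected a stretched carbon-hydrogen bond to go with that. The forecaster thought that the bond between the two heavy atoms should be stretched a good deal further, with its electron pair expected to shift toward the new carbon-carbon bond.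

Now the structures as drawn. The reactants are `CC[N:2](O)[CH:1]=O` and ethane, `C[CH3:3]`. In the first, N2 carries an ethyl group, a hydroxyl group and the formyl carbon C1. In ethane, C3 carries H3. The products are `C[CH2:3][CH:1]=O` and `CC[NH:2]O`. Setting the two sides next to each other, four bonds change. C3-C1 forms, and N2-H3 forms. H3-C3 breaks, and N2-C1 breaks. The four atoms C3, H3, N2 and C1 make a ring of four at the transition state.

What does that ring look like? The calculated saddle point has C3-C1 at 2.13 Å and N2-H3 at 1.23 Å and H3-C3 at 1.48 Å and N2-C1 at 1.59 Å at the transition state. Lengths alone do not tell how much of a bond is there. For that a convention is needed: by bond order is meant the Wiberg bond order in the IAO basis, by charge the IAO charge, at B3LYP-D3(BJ)/def2-SVP on the data set's geometries. For the two breaking bonds, the bond order of N2-C1 at the transition state, 0.77, is larger than that of H3-C3, 0.30. For the two forming bonds, the bond order of C3-C1 at the transition state, 0.38, is smaller than that of N2-H3, 0.48. On each bond's share of its change: H3-C3 stands at 69% of its change in bond order at the transition state, and N2-C1 stands at 39% of its change in bond order. For the forming pair, C3-C1 stands at 39% of its change in bond order, and N2-H3 stands at 52% of its change in bond order. Over the whole ring, the four forming and breaking bonds have made 50% of their change in bond order on average. The calculation also gives a synchronicity of 0.85 at the transition state. The charges in the ring are -0.49 e on C3 at the transition state, 0.28 e on H3 and 0.27 e on C1.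

How high does this saddle point stand? A word on conventions: the level is B3LYP-D3/TZVP in the gas phase and the energies are given in electronic energy, unless something else is named; a barrier is counted from the separate reactants, each as the data set optimised it on its own. Bond orders and charges are ours, at B3LYP-D3(BJ)/def2-SVP on the geometries of the RGD1 data set; the energies are that set's own, at B3LYP-D3/TZVP; the set assigned the saddle point to this reaction with a trained classifier, and it reports no path followed from it at a DFT level. The calculation gives a barrier of 74.6 kcal/mol in electronic energy at B3LYP-D3/TZVP in the gas phase (above the separate reactants, each as the data set optimised it on its own). Between the two sides it gives a reaction energy of 14.4 kcal/mol in electronic energy at B3LYP-D3/TZVP in the gas phase (between the molecules of the two sides, each as the data set optimised it on its own). At this level the calculation puts the reaction further uphill than the forecaster's guess of a rough balance of bonds implied. For the back reaction it gives a reverse barrier of 60.2 kcal/mol in electronic energy at B3LYP-D3/TZVP in the gas phase (above the separate products, each as the data set optimised it on its own).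

That leaves the forecast, item by item. On the height of the barrier: the blind forecast of 66.0 kcal/mol for the barrier in electronic energy at B3LYP-D3/TZVP in the gas phase (above the separate reactants, each as the data set optimised it on its own) came out 8.6 kcal/mol too low. On the character of the transition state: the blind forecast that the transition state would be central holds: this is a central transition state. On the carbon-hydrogen bond that breaks: the blind forecast of 1.40 Å for H3-C3 at the transition state came out 0.08 Å too short, which counts as a hit. On the bond from nitrogen to the formyl carbon: the forecast of 2.00 Å for N2-C1 came out 0.41 Å too long.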